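Two rings are drawn, `CCC[C:4]1=[C:9](OC)[CH2:7][N:2]=[N:5][CH2:1]1` and `CCC(=O)[C:4]1=[C:9](OC)[CH2:7][N:2]=[N:5][CH2:1]1`, and they differ in one group. The propyl member carries a propyl group on C4, and the propanoyl member carries a propanoyl group on that same atom. In both rings C9 bears a methoxy group, and C4 and C9 are joined by the ring double bond. C1 and C7 are methylene carbons, each bonded to one of the two nitrogens N5 and N2.

What happens in the step can also be read from the drawing. C7-N2 and C1-N5 break, and N5-N2 leaves as dinitrogen. C4-C1 rises to a double bond, C9-C4 drops to a single bond, C7-C9 rises to a double bond, and N5-N2 rises to a triple bond. The varied group therefore sits on a reacting atom, C4, which is bonded to C1, one of the two carbons that give up a nitrogen.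

What should such a change do to the barrier? The forecaster reasoned that the propanoyl carbonyl would communicate with the methoxy group across the ring double bond. That link should stabilize the starting ring. It should be largely gone at the transition state. The forecaster thought the acyl group would recover only part of this through the forming double bond. It argued that the propyl group would move the barrier very little. The forecaster concluded that the propyl member would have the lower barrier, and it guessed a figure for the gap.

Barriers are counted from the reactant at its lowest located minimum; unless something else is named they are given in electronic energy, in the gas phase, at ωB97M-V/def2-TZVP//B3LYP-D3(BJ)/def2-SVP. On the ordering of the pair: the blind forecast that the propyl member would have the lower barrier holds: the barrier in electronic energy above the reactant at its lowest located minimum at ωB97M-V/def2-TZVP//B3LYP-D3(BJ)/def2-SVP in the gas phase for the propanoyl member, 14.7 kcal/mol, is higher than that for the propyl member, 13.3 kcal/mol. The blind forecast of 1.5 kcal/mol for the gap by which the propyl member would lie below the other, both barriers taken in electronic energy above the reactant at its lowest located minimum at ωB97M-V/def2-TZVP//B3LYP-D3(BJ)/def2-SVP in the gas phase, came out 0.1 kcal/mol too large, which counts as a hit. Going from one member to the other, the barrier in electronic energy above the reactant at its lowest located minimum at ωB97M-V/def2-TZVP//B3LYP-D3(BJ)/def2-SVP in the gas phase of the propyl member lies 1.4 kcal/mol below that of the propanoyl member.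

Now to the transition states. Charges are IAO charges and bond orders are Wiberg bond orders in the IAO basis, at B3LYP-D3(BJ)/def2-SVP. The bonds to ask about are C1-N5, on the carbon bonded to C4, and C7-N2, on the carbon bonded to C9. In the propyl member, C7-N2 and C1-N5 are about equally far along at the transition state of the propyl member. Across the pair, the mean share of their change in bond order that the two breaking bonds have made at the transition state of the propanoyl member, 39%, and that at the transition state of the propyl member, 37%, are about the same.

How evenly do the two bonds change? The synchronicity at the transition state of the propanoyl member, 0.75, is smaller than that at the transition state of the propyl member, 0.94. As for the place on the path, the transition state is early in both members.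

Where does the step end? With the diene and dinitrogen apart, the reaction energy in electronic energy between the separate, relaxed molecules of the two sides at ωB97M-V/def2-TZVP//B3LYP-D3(BJ)/def2-SVP in the gas phase for the propanoyl member, -36.3 kcal/mol, is higher than that for the propyl member, -39.6 kcal/mol.

What charges sit on the four atoms of the breaking bonds? On the carbons, the charge on C1 at the transition state of the propanoyl member, -0.17 e, is more positive than that at the transition state of the propyl member, -0.20 e, and the charge on C7 at the transition state of the propyl member, -0.27 e, is more positive than that at the transition state of the propanoyl member, -0.31 e. On the nitrogens, the charge on N2 at the transition state of the propyl member, -0.08 e, is more negative than that at the transition state of the propanoyl member, -0.05 e, and the charge on N5 at the transition state of the propanoyl member, -0.03 e, is more positive than that at the transition state of the propyl member, -0.07 e.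

Which of these charges goes with the barrier in this pair?

In this pair the lower barrier in electronic energy above the reactant at its lowest located minimum at ωB97M-V/def2-TZVP//B3LYP-D3(BJ)/def2-SVP in the gas phase goes with the more negative charge on N5 at the transition state.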